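In `C[C:7](=[C:1](C)C)[NH:4][CH2:5]N>>C/[C:7]([CH:1](C)C)=[NH+:4]/[CH-:5]N`, C1-H5 forms and C5-H5 breaks. H5 starts on C5, the carbon that stands between N4 and the amino group, and ends on C1, one of the two carbons of the drawn double bond. In the reactant, C1 bears two methyl groups, while C7 bears one methyl group and N4. C5 and C1 are separated by N4 and C7, and the hydrogen crosses that chain within one molecule. C7-C1 drops to a single bond. C5-N4 is drawn as a single bond on both sides. In the product, C1 carries its two methyl groups and the former H5, C7 is doubly bonded to N4, and C5 keeps its amino group and one hydrogen. N4 carries a positive formal charge and C5 a negative one, on neighbouring atoms of a molecule that is neutral overall.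

The saddle point and the minima on both sides were optimised at B3LYP-D3(BJ)/def2-SVP in gas phase. Every other level below is a single point on those geometries. How high is the barrier to this hydrogen transfer? What energy separates the two minima? How far do both numbers differ from level to level?

Energies are given in electronic energy at B3LYP-D3(BJ)/def2-SVP in the gas phase, unless something else is named, and a barrier is counted from the minimum at the reactant end of the path. For the transfer of H5, the calculation finds a 54.4 kcal/mol barrier in electronic energy above the minimum at the reactant end of the path at B3LYP-D3(BJ)/def2-SVP in the gas phase. The step as a whole comes with a 29.4 kcal/mol reaction energy in electronic energy between the minima at the two ends of the path at B3LYP-D3(BJ)/def2-SVP in the gas phase.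

Next, on the same geometries, the hydrogen transfer has a 55.2 kcal/mol barrier in electronic energy above the minimum at the reactant end of the path at B3LYP/def2-SVP//B3LYP-D3(BJ)/def2-SVP in the gas phase. For the whole step there is a 29.7 kcal/mol reaction energy in electronic energy between the minima at the two ends of the path at B3LYP/def2-SVP//B3LYP-D3(BJ)/def2-SVP in the gas phase. At B3LYP-D3(BJ)/def2-SVP, in electronic energy, the D3(BJ) dispersion term moves the barrier, counted from the minimum at the reactant end of the path, by 0.8 kcal/mol, which counts as about the same.

Two levels remain, and each changes functional and basis set at once. What does the first of them give? On the same geometries, the hydrogen transfer has a 60.1 kcal/mol barrier in electronic energy above the minimum at the reactant end of the path at M06-2X/def2-TZVP//B3LYP-D3(BJ)/def2-SVP in the gas phase. The two ends of the step stand apart by a 35.0 kcal/mol reaction energy in electronic energy between the minima at the two ends of the path at M06-2X/def2-TZVP//B3LYP-D3(BJ)/def2-SVP in the gas phase. In electronic energy in the gas phase, the change from B3LYP-D3(BJ)/def2-SVP to M06-2X/def2-TZVP//B3LYP-D3(BJ)/def2-SVP raises the barrier, counted from the minimum at the reactant end of the path, by 5.8 kcal/mol.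

What does the second give? The same geometries yield a 59.3 kcal/mol barrier in electronic energy above the minimum at the reactant end of the path at ωB97M-V/def2-TZVP//B3LYP-D3(BJ)/def2-SVP in the gas phase. For the two ends of the step, the entry is a 36.6 kcal/mol reaction energy in electronic energy between the minima at the two ends of the path at ωB97M-V/def2-TZVP//B3LYP-D3(BJ)/def2-SVP in the gas phase. In electronic energy in the gas phase, the change from B3LYP-D3(BJ)/def2-SVP to ωB97M-V/def2-TZVP//B3LYP-D3(BJ)/def2-SVP raises the barrier, counted from the minimum at the reactant end of the path, by 5.0 kcal/mol.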